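A: On seeing `c1ccc(O[C@@H:9]([C:2]#[CH:1])[O:3][CH:8]=[CH2:6])cc1` the forecaster thought of one ring-shaped shift without an intermediate. As drawn, the vinyl end C6 and the alkyne end C1 stand at the two tips of a chain that runs through C8, O3, C9 and C2.

B: So the product `c1ccc(O[CH:9]=[C:2]=[CH:1][CH2:6][CH:8]=[O:3])cc1` carries an allene and an aldehyde. Which bonds must change for that?

A: C6-C1 forms and O3-C9 breaks. In the drawings C8-O3 rises to a double bond, and C9-C2 rises to a double bond as well. C6-C8 drops to a single bond, and C1-C2 drops from a triple to a double bond. The reacting atoms form a ring of six atoms at the transition state.

B: What did the forecaster make of the phenoxy group on C9?

A: The forecaster reasoned that C9, bearing two oxygens, would take on positive character as its link to O3 stretches. It thought that the phenoxy oxygen would donate into that centre, and that O3 would carry its negative character easily as a carbonyl oxygen in the making. Both effects were expected to let the breaking run ahead of the making and to bring the barrier down against the parent ether without the phenoxy group.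

B: Anything pushing the other way?

A: The forecaster judged that the alkyne end would be a poorer partner for the new bond than an alkene carbon. It expected this to offset part of the help from the phenoxy group.

B: And the geometry?

A: The forecaster pictured a forming bond that would still be long and a breaking bond that would already be stretched. With breaking advanced, making not, and energy released overall, it expected a saddle point midway along the path.

B: Then to the optimised saddle point. How long is the new carbon-carbon contact?

A: The calculation finds C6-C1 measuring 2.35 Å at the transition state, against C6-C1 measuring 1.51 Å at the product end of the path. The blind forecast of 2.25 Å for C6-C1 at the transition state was 0.10 Å too short, which counts as a hit.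

B: The ether bond next.

A: It starts with O3-C9 measuring 1.41 Å at the reactant end of the path, and the saddle point has O3-C9 measuring 1.89 Å at the transition state. On that distance, the forecast of 2.05 Å for O3-C9 was 0.16 Å too long.

B: Is it a true saddle point?

A: The structure has a single imaginary frequency of 429i cm-1.

B: How far have the two bonds come in bond order?

A: A word on definitions: charges are IAO charges and bond orders are Wiberg bond orders in the IAO basis, at B3LYP-D3(BJ)/def2-SVP. By that count O3-C9 has covered 55% of the way to its product bond order at the transition state, while C6-C1 has covered 26% of the way to its product bond order. Further, on average the two forming and breaking bonds stand at 41% of their change in bond order.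

B: Where does that put the saddle point on the path?

A: The blind forecast that the transition state would be central holds: the saddle point is central.

B: Now the height of the climb. Under which convention?

A: For the energies, what follows is electronic energy at PBE0-D3(BJ)/def2-TZVP on geometries from B3LYP-D3(BJ)/def2-SVP in the gas phase wherever nothing else is named, with each barrier counted from the minimum at the reactant end of the path. The whole step comes with a reaction energy of -20.5 kcal/mol in electronic energy between the minima at the two ends of the path at PBE0-D3(BJ)/def2-TZVP//B3LYP-D3(BJ)/def2-SVP in the gas phase.

B: And the barrier itself?

A: The computed climb is a 27.8 kcal/mol barrier in electronic energy above the minimum at the reactant end of the path at PBE0-D3(BJ)/def2-TZVP//B3LYP-D3(BJ)/def2-SVP in the gas phase. As for the height, the blind forecast of 27.0 kcal/mol for the barrier in electronic energy above the minimum at the reactant end of the path at PBE0-D3(BJ)/def2-TZVP//B3LYP-D3(BJ)/def2-SVP in the gas phase was 0.8 kcal/mol too low, which counts as a hit.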